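The reaction `N[C:5](N)=[CH:4]C[O:9][C:6](=O)O>>N[C:5](N)([C:6](=O)O)[C@H:4]1C[O:9]1` starts from one open-chain molecule in which C5, an alkene carbon, carries two amino groups. Its double-bond partner C4 carries one hydrogen and a methylene group. That methylene group is bonded to O9, the ester oxygen of a carbonic acid monoester, whose carbonyl carbon C6 also bears a hydroxyl group. This step is classed by the bonds that change in it: a carbon-carbon bond forms, a carbon-oxygen bond forms, a carbon-oxygen bond breaks and a carbon-carbon double bond becomes a single bond; the other members are steps that start from one molecule, taken from a public data set and computed anew, that share this pattern. In the steps of one class the same bonds change and the same ones share an atom; the members have at most 10 non-hydrogen atoms. The reacting atoms are C4, C5, C6 and O9, and at the saddle point they form a ring of four atoms. The C6-O9 bond breaks, which detaches the carbonyl carbon C6 from the ester oxygen. C6 is joined to C5 through the new C6-C5 bond, which places a carboxylic acid group on that carbon. O9 is joined to C4 through the new C4-O9 bond. C5-C4 drops to a single bond. The product `N[C:5](N)([C:6](=O)O)[C@H:4]1C[O:9]1` holds a new three-membered oxirane ring of C4, O9 and the methylene carbon. C5 in it is a saturated carbon bearing two amino groups, the carboxylic acid group and the ring carbon C4. On geometries from B3LYP-D3(BJ)/def2-SVP throughout: electronic energies in the gas phase, with barriers from the minimum at the reactant end of the path. This step's barrier reads 94.5 kcal/mol at M06-2X/def2-TZVP and 90.6 kcal/mol at ωB97M-V/def2-TZVP, a move by -3.9 kcal/mol. For that change the class's median is -2.7 kcal/mol over 125 steps computed alike; eight of ten lie between -3.8 kcal/mol and -1.8 kcal/mol; this step lies under the lower end of that span. The rule to carry over to a next step of this class computed alike: barrier at M06-2X/def2-TZVP plus the class's median gives the barrier at ωB97M-V/def2-TZVP, within 1.1 kcal/mol for eight of ten or more of the steps counted. Taken as it is, this step's barrier at M06-2X/def2-TZVP misses the one at ωB97M-V/def2-TZVP by 3.9 kcal/mol; with the median added the sum reads 91.8 kcal/mol and misses by 1.2 kcal/mol: outside the allowance. This step is itself among the 125 steps counted.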